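What happens to the atoms in this step, and what margin should I keep on its barrier?

Good question, and the drawing is the place to begin, with the groups that sit at the reacting atoms: `CC(=O)Oc1ccc[c:3]([O:6][C:7](C)=[S:9])c1>>CC(=O)Oc1ccc[c:3]([S:9][C:7](C)=[O:6])c1`.

As drawn, from left to right, this step is a 1,3 shift of an aryl group from oxygen to sulfur in O-aryl thiono compounds.

The reactant is built on a benzene ring with two substituents. C3 is the ring carbon that carries O6, and O6 is joined to C7. C7 carries a methyl group and a double bond to S9. Both ring neighbours of C3 bear hydrogen, and the ring carbon beyond one of them carries an acetoxy group, meta to C3. Reading along the chain from O6 through C7, S9 is the third atom.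

Now the changes in the bonds. At C3, C3-O6 breaks and C3-S9 forms. At C7, O6-C7 rises to a double bond and C7-S9 drops to a single bond. What is new in the product is sulfur on the ring: C3 now bears S9, S9 is joined to C7, and C7 bears a doubly bonded O6 and its methyl group.

Measured from the reactant at its lowest located minimum, the two barriers share one level, B3LYP-D3(BJ)/def2-SVP, which also gave geometries and harmonic frequencies; the gas counts as ideal, 1 atm, 298.15 K; in this class one molecule passes through the saddle point. Three terms lead from the electronic barrier to the free energy of activation: zero-point energy, thermal enthalpy, and minus the temperature times the entropy, each as a change. A barrier of 39.9 kcal/mol in free energy stands beside this step's electronic barrier of 41.7 kcal/mol: the correction is -1.8 kcal/mol. Among 253 steps of this class the correction runs from -1.8 kcal/mol to -0.4 kcal/mol in four cases of five, with -1.1 kcal/mol as its median; the step told here lies at the lower end of that range. The electronic barrier of a further step, lowered by 1.1 kcal/mol, estimates the barrier in free energy; the margin, 0.7 kcal/mol, was enough for at least four in five counted steps. Checked on this step itself: 40.6 kcal/mol from the rule, 39.9 kcal/mol from the calculation, a distance of 0.7 kcal/mol, inside the margin.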